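In the diene `C=CC(=C)C1CC1`, written with labels as `C1CC1[C:9]([CH:5]=[CH2:7])=[CH2:6]`, the inner carbon C9 carries a cyclopropyl group, while C5 bears only hydrogen; the two ends, C6 and C7, are methylene carbons. In the alkene partner `O=C/C=C/Cl`, labelled `O=C/[CH:8]=[CH:1]/Cl`, the aldehyde group sits on C8 and the chlorine on C1. The product `O=C[C@@H:8]1[CH2:6][C:9](C2CC2)=[CH:5][CH2:7][C@H:1]1Cl` shows where the atoms end up. C7-C1 forms and C6-C8 forms, so a cyclohexene ring closes. C5-C9 rises to a double bond. C7-C5 drops to a single bond, C9-C6 drops to a single bond, and C1-C8 drops to a single bond. The carbon with the aldehyde group is thus joined to the methylene end next to the cyclopropyl-bearing carbon. At the saddle point the reacting atoms form a ring of six atoms, the diene is s-cis and the approach is exo.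

The saddle point and the minima on both sides were optimised at B3LYP-D3(BJ)/def2-SVP in the gas phase; each other level is a single point on those geometries. How high is the barrier of this step, and how does the number depend on the level that is named with it? The convention comes before any energy: barriers are counted from the separated molecules; unless something else is named they are given in electronic energy, in the gas phase, at B3LYP-D3(BJ)/def2-SVP.

The shifts are taken in the order of the basis sets. With the geometry's own basis set kept, going from B3LYP-D3(BJ)/def2-SVP to ωB97X-D/def2-SVP//B3LYP-D3(BJ)/def2-SVP, in electronic energy in the gas phase, raises the barrier, counted from the separated molecules, by 4.9 kcal/mol. For the next basis set, going from B3LYP-D3(BJ)/def2-SVP to ωB97X-D/6-311+G(d,p)//B3LYP-D3(BJ)/def2-SVP, in electronic energy in the gas phase, raises the barrier, counted from the separated molecules, by 7.3 kcal/mol. For the third, going from B3LYP-D3(BJ)/def2-SVP to ωB97X-D/def2-TZVP//B3LYP-D3(BJ)/def2-SVP, in electronic energy in the gas phase, raises the barrier, counted from the separated molecules, by 9.3 kcal/mol.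

The barriers themselves come next. The starting value is a barrier in electronic energy above the separated molecules at B3LYP-D3(BJ)/def2-SVP in the gas phase that comes to 9.9 kcal/mol. The single points then yield a barrier in electronic energy above the separated molecules at ωB97X-D/def2-SVP//B3LYP-D3(BJ)/def2-SVP in the gas phase that comes to 14.7 kcal/mol. Next stands a barrier in electronic energy above the separated molecules at ωB97X-D/6-311+G(d,p)//B3LYP-D3(BJ)/def2-SVP in the gas phase that comes to 17.2 kcal/mol. The series closes with a barrier in electronic energy above the separated molecules at ωB97X-D/def2-TZVP//B3LYP-D3(BJ)/def2-SVP in the gas phase that comes to 19.2 kcal/mol.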